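Which bonds change in the two reactions drawn below, and how high is the climb from reactant to saddle point in each? Drawn with their labels, they are `C[C:3](C)(N[C:12](=O)[NH2:6])[CH:7]=O>>C[C:3]1(C)N[C:12]1=O.O=[CH:7][NH2:6]`, the first reaction, and `C[C:4](=O)[CH:9](C)[CH2:8]C>>C/[CH:8]=[CH:9]/C.C[CH:4]=O`, the second reaction. Each is read from the named atoms outward, from its starting structure to what stands at its end.

The first reaction starts from `C[C:3](C)([CH:7]=O)N[C:12]([NH2:6])=O`, a urea and an aldehyde in the same structure. Its carbon C3 bears four groups: two methyl groups, the formyl carbon C7 and an unlabelled nitrogen. That nitrogen is joined to the carbonyl carbon C12, and C12 in turn carries the amino nitrogen N6. The hydrogens of the molecule sit on the two methyl groups, on the unlabelled nitrogen, on N6 and on C7. Four bonds change, all of them among the atoms C3, C7, C12 and N6. C3-C7 breaks, which takes the formyl group off C3, and C12-N6 breaks, which takes the amino nitrogen off the carbonyl carbon. C3-C12 forms and N6-C7 forms. Read at each atom, C3 trades C7 for C12, and N6 trades C12 for C7. The formyl carbon now sits on N6, with its oxygen and its hydrogen still in place, and this fragment leaves as formamide, `[NH2:6][CH:7]=O`. What remains closes a ring: C3, the unlabelled nitrogen and C12 make up the three-membered ring of `C[C:3]1(C)N[C:12]1=O`, a lactam that carries the two methyl groups on C3 and the carbonyl oxygen on C12. C7 and C12 each keep their double bond to oxygen. Every bond to hydrogen of the starting structure is still there at the end, and the new features are the three-membered ring and the link from C7 to N6. At the transition state the reacting atoms C3, C12, N6 and C7 form a ring of four atoms.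

The level is ωB97M-V/def2-TZVP on geometries from B3LYP-D3(BJ)/def2-SVP in the gas phase throughout; each barrier is counted from the minimum at the reactant end of the path. Temperature 298.15 K; zero-point and thermal terms from a frequency calculation at B3LYP-D3(BJ)/def2-SVP. The first reaction's barrier in kcal/mol: electronic energy 82.2; with zero-point energy 80.8; enthalpy 80.2; free energy (harmonic, 1 atm) 81.8; free energy (low modes after Grimme, 1 M) 81.5.

The second reaction starts from `C[CH2:8][CH:9](C)[C:4](C)=O`, a methyl ketone with a branched chain on its carbonyl carbon C4. C4 bears the carbonyl oxygen, a methyl group and C9. C9 bears a methyl group, a hydrogen and the neighbouring carbon C8, and C8 is a methylene carbon with a methyl group of its own. H8 is a hydrogen on C8. The other hydrogens of the molecule sit on the three methyl groups, on C9 and on C8. C9-C4 breaks, which takes the acetyl group off the chain. C8-H8 breaks and C4-H8 forms, which carries H8 from C8 to C4. C9-C8 rises to a double bond. The oxygen on C4 stays double-bonded from start to end, and the methyl group on C4 stays with it. C4, now bearing the former H8, is the aldehyde carbon of acetaldehyde, `C[CH:4]=O`. C8 and C9, each still with its methyl group and a hydrogen, are the double-bonded carbons of `C/[CH:8]=[CH:9]/C`, a butene drawn trans. A ketone has become an aldehyde, and a carbon-carbon double bond stands where the chain had a single bond. At the transition state the reacting atoms C4, C9, C8 and H8 form a ring of four atoms.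

The barrier of the second reaction, kind by kind, in kcal/mol: 79.0 (electronic energy), 75.9 (with zero-point energy), 75.4 (enthalpy), 77.3 (free energy, harmonic, 1 atm), 76.8 (free energy, low modes after Grimme, 1 M). From 1 atm to 1 M neither free-energy barrier moves: in each reaction one species becomes one saddle point. The low modes' treatment after Grimme moves the first reaction's barrier by -0.3 and the second's by -0.5 kcal/mol in the last step, apart from the standard state.

Both drawings have a carbonyl group at the start and at the end, and both lose a carbon-carbon bond at a carbon next to a carbonyl group or formyl group. The first starting structure holds nitrogen and two carbonyl groups, the second a single carbonyl group and carbon, hydrogen and oxygen alone. The first reaction has two bonds formed and two broken and ends with a new ring. The second has one bond formed, two broken and a carbon-carbon bond that rises to a double bond, and it ends with an open chain. Read across the two drawings, in the second reaction a hydrogen is among the atoms whose bonds form or break, in the first reaction none is; both start from one molecule and end as more than one; the two are paired because their electronic barriers lie within 5.0 kcal/mol, their heavy atoms within three, they share no molecule and are not of one class. The first reaction's barrier is the higher in both: by 3.2 kcal/mol in electronic energy and by 4.7 kcal/mol in free energy (low modes after Grimme, 1 M), a gap wider by 1.5 kcal/mol. Zero-point energy changes the first reaction's barrier less the second's by +1.7, the step to enthalpy by -0.1, the step to free energy by -0.3 and the last step by +0.2 kcal/mol; a plus raises the first reaction's barrier against the second's. No other step moves the gap as far as zero-point energy does; that step leads in 81 of every 100 pairs of this kind (a hydrogen at the changing bonds in one reaction alone; both from one molecule to more than one) chosen as this one is, computed alike, in which one step leads at all. With zero-point energy the second reaction's barrier changes by -3.1 and the first reaction's by -1.4 kcal/mol: the lower step is the second reaction's.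

In the chain of the second reaction's ketone, C8-H8 breaks at the methylene carbon beside C9. The drawings show ten bonds to hydrogen at the start of the first reaction and twelve at the start of the second. Above 2,500 cm-1 the first reaction has ten modes in the reactant and ten at the saddle point, the second twelve and eleven; in both the first count equals the number of bonds to hydrogen atoms; C8-H8, the one bond to hydrogen that breaks in the second reaction, stands beside one such mode that is missing at its saddle point; the first reaction has no bond to hydrogen that breaks and keeps every such mode. Of the two zero-point steps the modes above 2,500 cm-1 give -0.9 in the first reaction and -4.3 kcal/mol in the second, the lower in the second reaction; all other modes together give -0.5 in the first and +1.2 kcal/mol in the second. In this pair, as in 82 of 100 of its kind, the lower zero-point step is that of the reaction with a hydrogen among the atoms whose bonds form or break; here every pair of the kind is counted, whichever step leads, and only the two zero-point steps are compared. Stretches of bonds to hydrogen make up the modes above 2,500 cm-1; the second reaction's saddle point has one such stretch fewer than the reactant, that of the bond to hydrogen that breaks, and that stretch's zero-point energy comes off the barrier; all other modes together close again 1.7 kcal/mol of the gap of 3.4 kcal/mol that the modes above 2,500 cm-1 put between the two zero-point steps.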